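Which bonds have to be made and broken in `O=c1o[c:4](C(F)(F)F)[cH:5][cH:6][cH:1]1.CC(=O)[C:9]#[CH:7]>>CC(=O)[C:9]1=[CH:7][C@@:4]2(C(F)(F)F)OC(=O)[C@@H:1]1[CH:6]=[CH:5]2`, and how far apart do the barriers of this step lie in two kinds of calculation?

As drawn, from left to right, this step is a Diels-Alder reaction of a 2-pyrone with an alkyne.

Two new bonds have to be made: C1-C9 and C4-C7. No bond breaks outright; every other change is a change of bond order. In the pyrone `O=c1[cH:1][cH:6][cH:5][c:4](C(F)(F)F)o1` the reacting atoms are C1 and C4, the two ends of the four-carbon stretch C1, C6, C5, C4 of the ring. C1 carries one hydrogen and is bonded to the ring's carbonyl carbon. C4 carries no hydrogen: it is bonded to the ring oxygen and bears the trifluoromethyl group. C5 and C6, between them, carry one hydrogen each. In the alkyne `[CH:7]#[C:9]C(C)=O` the reacting atoms are the two carbons of the triple bond: C7 is the terminal carbon with its hydrogen, and C9 bears the acetyl group. The labels pair the ends: C1 joins C9, the carbon with the acetyl group, and C4, the carbon with the trifluoromethyl group, joins the terminal C7.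

Within the pyrone, C1-C6 drops to a single bond and C5-C4 drops to a single bond, while C6-C5 rises to a double bond. C9-C7, the triple bond of the alkyne, drops to a double bond. The product is `CC(=O)[C:9]1=[CH:7][C@:4]2(C(F)(F)F)[CH:5]=[CH:6][C@H:1]1C(=O)O2`, a bicyclic molecule. Its new six-membered ring runs through C1, C9, C7, C4, C5 and C6, and the oxygen and carbonyl carbon of the old ring bridge C1 and C4. C1 now bears C9 beside its hydrogen, and C4 now bears C7 beside the trifluoromethyl group.

Counted from the separated molecules: electronic energies, gas phase, geometries from B3LYP-D3(BJ)/def2-SVP throughout.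

This step's barrier is 13.3 kcal/mol at B3LYP-D3(BJ)/def2-SVP and 17.3 kcal/mol at B3LYP-D3(BJ)/def2-TZVP: it moves by +4.0 kcal/mol.

Over 163 steps of the class, computed alike, that change has a median of +3.7 kcal/mol; its middle eight tenths run from +2.9 kcal/mol to +4.6 kcal/mol: this step lies inside that span.

In eight of ten or more of these steps the class's median, added to the barrier at B3LYP-D3(BJ)/def2-SVP, gave the barrier at B3LYP-D3(BJ)/def2-TZVP to within 0.9 kcal/mol: on a next step of the class computed alike allow for that much.

This step's own sum, 17.0 kcal/mol, misses its barrier at B3LYP-D3(BJ)/def2-TZVP by 0.3 kcal/mol: within the allowance; with nothing added the two barriers lie 4.0 kcal/mol apart; this step is itself among the 163 steps counted.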